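In `O(c1cc(C[C@@H](OC(/[CH:6]=[CH:4]/c2ccc(O)c(O)c2)=O)C(=O)O)ccc1O)C.[CH:3]1[CH:5]=[CH:2]C[CH:7]=1>>[CH:3]1=[CH:5][C@H:2]2[C@@H:6](C(=O)O[C@H](Cc3ccc(c(OC)c3)O)C(=O)O)[C@@H:4]([C@@H:7]1C2)c1cc(O)c(O)cc1`, the alkene carbon C6 bears the ester group and its partner C4 bears a benzene ring with two hydroxyl groups, while C7 and C2, the diene termini of the cyclopentadiene, are both bonded to the ring's methylene carbon. The bonds C4-C7 and C6-C2 form. C6-C4, C7-C3 and C5-C2 drop to single bonds, and C3-C5 rises to a double bond. The reaction is a Diels-Alder reaction.

The forecaster had the structures, the changing bonds, the method and what was asked, and no number. The forecaster reasoned that the ester group would lower the acceptor orbital of the alkene. It argued that the ring on C4 would work against this by losing its conjugation with the double bond, and that the hydroxyl groups would weaken the electrophilic character of the alkene. It judged that such an aryl-substituted ester should react less readily than a simple acrylate, and it thought the very reactive cyclopentadiene would offset part of this. The forecaster also reasoned that the ester would polarise the alkene and make C4 the electrophilic end. It expected C4-C7 to be the shorter of the forming bonds, and it thought the aryl group would keep the difference small. Energies and geometries come from the neural network potential OrbMol v2. The potential was trained to match ωB97M-V/def2-TZVPD. Geometries and energies both carry a correction from a small network trained on related steps at the potential's target DFT level.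

The optimised transition state has C4-C7 of length 2.13 Å and C6-C2 at 2.27 Å in the transition structure. The guess of 2.15 Å for C4-C7 proved 0.02 Å too long. The guess of 2.29 Å for C6-C2 was 0.02 Å too long. Wiberg bond orders and charges are from GFN2-xTB. The forming bonds show C4-C7 with a bond order of 0.36 in the transition state and C6-C2 with a bond order of 0.28. The three bonds drawn double in the reactants carry C6-C4 with a bond order of 1.41, C7-C3 with a bond order of 1.44 and C5-C2 with a bond order of 1.48. The bond between the two inner diene carbons has C3-C5 with a bond order of 1.40. Which partner gives electrons? The cyclopentadiene has given up electron density at the transition state, and the substrate has taken up electron density at the saddle point. The product has C4-C7 measuring 1.57 Å in the path's last minimum and C6-C2 at 1.57 Å at the product end.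

How large is the barrier, and where does the step finish? Barriers count from the separated molecules, in gas-phase electronic energy. The calculation returns a 10.8 kcal/mol barrier. The blind guess of 17.0 kcal/mol for the barrier was 6.2 kcal/mol too high. For the whole step, the computed balance is a -28.4 kcal/mol reaction energy, between the separate, relaxed molecules of both sides. A single starting conformer underlies the barrier. The carbonyl group on the alkene lies under the diene (endo), and the other approach is not told here.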